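The methyl member: `c1ccc([NH2+:7][BH3-:9])cc1.C[CH:8]=[O:4]>>c1ccc([NH:7][BH2:9])cc1.C[CH2:8][OH:4]`. The hydrogen member: `c1ccc([NH2+:7][BH3-:9])cc1.[CH2:8]=[O:4]>>c1ccc([NH:7][BH2:9])cc1.[CH3:8][OH:4]`. One class holds both reactions shown: taken from left to right as drawn, either one is a transfer of two hydrogens from an amine borane to a carbonyl group.

Both reactions share one left-hand component, the amine borane, whose nitrogen N7 bears the phenyl ring, H7 and the boron atom B9, with H9 among the three hydrogens on B9; N7 carries a positive and B9 a negative formal charge. Beside it stands a carbonyl compound with the double bond C8-O4: acetaldehyde in the methyl member, formaldehyde in the hydrogen member. The right-hand side of both holds a neutral aminoborane, in which N7 has one hydrogen and B9 has two, and an alcohol: ethanol in the methyl member, methanol in the hydrogen member. Two bonds are new on the right-hand side: H7-O4 and H9-C8. Two are gone: H7-N7 and B9-H9. C8-O4 is a single bond there. The changed group is the substituent on C8: a methyl group in the methyl member, a hydrogen atom in the hydrogen member. On each side this group is bonded directly to C8, an atom whose bonds change, and is separated from O4 by C8 alone.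

Which member has the lower, that is the more negative, reaction energy is said only for differences above 1.0 kcal/mol; gas phase and electronic energy are common to the four reaction energies; the four numbers rest on the structures optimised at B3LYP-D3(BJ)/def2-SVP; either member's reaction energy is a difference between the separate, relaxed molecules of the two sides: right-hand side less left-hand side. At B3LYP-D3(BJ)/def2-SVP the reaction energy of the methyl member is -25.2 kcal/mol and that of the hydrogen member -30.7 kcal/mol; the hydrogen member's reaction energy is the lower of the two, by 5.5 kcal/mol. Taken at ωB97M-V/def2-TZVP, the reaction energy is -24.9 kcal/mol in the methyl member's case and -30.7 kcal/mol in the hydrogen member's: a difference of 5.8 kcal/mol, and the hydrogen member lies lower. Run the hydrogen member's reaction forwards and the methyl member's backwards, on paper: the energy of that exchange is the hydrogen member's reaction energy less the methyl member's. Between B3LYP-D3(BJ)/def2-SVP and ωB97M-V/def2-TZVP the shifts in reaction energy are +0.3 kcal/mol for the methyl member, 0.0 kcal/mol for the hydrogen member; with its sign, the difference is -5.5 kcal/mol before and -5.8 kcal/mol after the change, 0.3 kcal/mol apart. In this class, where 271 pairs of 249 reactions are counted, a pair's difference changes by a median of 0.5 kcal/mol, against 1.7 kcal/mol for a reaction energy alone, both as sizes; in eight pairs out of ten the change is 1.3 kcal/mol or less; a lower member can be named at B3LYP-D3(BJ)/def2-SVP in 198 pairs: at ωB97M-V/def2-TZVP the same member is lower in 183, the other in none, and the call is too close in 15; that count includes this pair. For one more pair from the class, the difference at B3LYP-D3(BJ)/def2-SVP serves as the estimate at ωB97M-V/def2-TZVP, to within 1.3 kcal/mol eight times out of ten; of the 198 ranked pairs the ranking survives in 183; for a single reaction energy the median shift is 1.7 kcal/mol, two times the difference's 0.5 kcal/mol or more; agreement between the two settings is counted; the accuracy of either level is a separate matter. This pair: a change of 0.3 kcal/mol in the difference, within the 1.3 kcal/mol that covers eight pairs in ten; the hydrogen member stays the lower member, at B3LYP-D3(BJ)/def2-SVP and at ωB97M-V/def2-TZVP.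

How often such an estimate holds was counted on some computed cases of the class; for further cases it may hold less often.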